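Start with the drawing, `N#CC[N:1]=[N+:5]=[N-:2].C1CC[C:3](=[CH2:9])C1>>N#CC[N:1]1[N:5]=[N:2][CH2:9][C:3]12CCCC2`. Nitrogen N1 of the azide carries a cyanomethyl group, N5 sits in the middle, and N2 is the open end. The partner is methylenecyclopentane, `[CH2:9]=[C:3]1CCCC1`, in which C3 belongs to the five-membered ring and C9 is the methylene end. The second member runs the same way with the methyl azide `C[N:1]=[N+:5]=[N-:2]` and ends at `C[N:1]1[N:5]=[N:2][CH2:9][C:3]12CCCC2`. Nothing else differs. N1-C3 forms and N2-C9 forms, and a new five-membered ring closes on C3. The varied group therefore stands directly on an atom that takes on a new bond, and the cyano group stands one carbon away from that atom.

From these structures the forecaster reasoned that the azide would be the electron-poor partner and N2 the electrophilic end. It reasoned that the cyano group would pull electron density out of the azide through the saturated carbon. That should lower the azide's acceptor orbital and make N2 a better electrophile toward C9. The forecaster thought that a methyl group would be a weak donor and would slightly raise the azide orbitals. The forecaster expected the cyanomethyl azide to have the lower barrier. It reasoned that the gap would stay limited because the effect would have to pass through one saturated carbon.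

The setting, unless another is named: electronic energy, ωB97M-V/def2-TZVP//B3LYP-D3(BJ)/def2-SVP, the gas phase, with a barrier measured from the separated molecules. On the direction of the effect, the blind forecast that the cyanomethyl member would have the lower barrier holds: the barrier in electronic energy above the separated molecules at ωB97M-V/def2-TZVP//B3LYP-D3(BJ)/def2-SVP in the gas phase for the methyl member, 21.5 kcal/mol, is higher than that for the cyanomethyl member, 18.5 kcal/mol. As for the size of the gap, the blind forecast of 2.0 kcal/mol for the gap by which the cyanomethyl member would lie below the other, both barriers taken in electronic energy above the separated molecules at ωB97M-V/def2-TZVP//B3LYP-D3(BJ)/def2-SVP in the gas phase, came out 1.0 kcal/mol too small, which counts as a hit. The barrier in electronic energy above the separated molecules at ωB97M-V/def2-TZVP//B3LYP-D3(BJ)/def2-SVP in the gas phase of the cyanomethyl member lies 3.0 kcal/mol below that of the methyl member.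

Now to each member's transition state, where the reacting atoms form a ring of five atoms. By bond order is meant the Wiberg bond order in the IAO basis, by charge the IAO charge, at B3LYP-D3(BJ)/def2-SVP. At N1, where the group was swapped, the charge on N1 at the transition state of the cyanomethyl member, -0.26 e, is more negative than that at the transition state of the methyl member, -0.23 e. At the other end of the azide, the charge on N2 at the transition state of the methyl member, -0.18 e, is more negative than that at the transition state of the cyanomethyl member, -0.15 e. On the alkene side, C3 carries 0.06 e on C3 at the transition state of the methyl member, set against 0.08 e on C3 at the transition state of the cyanomethyl member.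

Next come the two new bonds and the methylene carbon. The two members are about the same in the share of its change in bond order that N1-C3 has made, the share of its change in bond order that N2-C9 has made and the charge on C9, all at the transition state. Within the cyanomethyl member itself, at the transition state of the cyanomethyl member, N1-C3 is less advanced than N2-C9. As for the place on the path, the transition state is early in both members.

At the product end of the step, the reaction energy in electronic energy between the separate, relaxed molecules of the two sides at ωB97M-V/def2-TZVP//B3LYP-D3(BJ)/def2-SVP in the gas phase for the cyanomethyl member, -32.8 kcal/mol, is lower than that for the methyl member, -31.0 kcal/mol. A second pair of barriers stands beside the first: the barrier in electronic energy above the separated molecules at B3LYP-D3(BJ)/def2-SVP in the gas phase for the methyl member, 15.0 kcal/mol, is higher than that for the cyanomethyl member, 11.5 kcal/mol.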